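`C[C:7](=C[N:4]=[O:2])[CH3:9]`

Let us start with the bonds. C9-N4 forms and C9-C7 breaks, and those are the two changes that the drawn structures show. We write the reactant as `C[C:7](=C[N:4]=[O:2])[CH3:9]`. C7 is one end of the carbon-carbon double bond and carries two methyl groups, one of them C9. The other end of that double bond is joined to N4, and N4 is double-bonded to O2. In the product, `C/[C-:7]=C\[N+:4](=[O:2])[CH3:9]`, the methyl carbon C9 stands on N4. N4 now has a formal positive charge and C7, left with one methyl group, a formal negative charge. So a methyl group moves across the chain, from the carbon end to the nitrogen, and a neutral molecule becomes one that is drawn with separated charges.

The saddle point and the minima on both sides of it are optimised at B3LYP-D3(BJ)/def2-SVP in the gas phase. Each further level is a single point on those same structures. Two things are open for us. What happens to the barrier when we go from the level of the geometries to each of the two other levels? And how high is the barrier at each of them?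

Before any energy goes on the board, we fix our convention: unless something else is named, an energy here is an electronic energy at B3LYP-D3(BJ)/def2-SVP in the gas phase, and a barrier is counted from the minimum at the reactant end of the path.

We take the shifts in the order of the names, beginning with the level that keeps the basis set of the geometries. For that one, set against B3LYP-D3(BJ)/def2-SVP, B3LYP/def2-SVP//B3LYP-D3(BJ)/def2-SVP moves the barrier, counted from the minimum at the reactant end of the path, by 0.1 kcal/mol, which counts as about the same, both in electronic energy in the gas phase. Then we turn to the level that differs in both parts of its name, and here set against B3LYP-D3(BJ)/def2-SVP, M06-2X/def2-TZVP//B3LYP-D3(BJ)/def2-SVP raises the barrier, counted from the minimum at the reactant end of the path, by 4.2 kcal/mol, both in electronic energy in the gas phase.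

Now we write the barriers themselves for this methyl migration, in the same order of levels: with the saddle point and the minima on both sides kept as optimised at B3LYP-D3(BJ)/def2-SVP, the barrier in electronic energy above the minimum at the reactant end of the path in the gas phase comes to 89.3 kcal/mol at B3LYP-D3(BJ)/def2-SVP, 89.3 kcal/mol at B3LYP/def2-SVP and 93.5 kcal/mol at M06-2X/def2-TZVP.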